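`[CH2:5]=[CH:7]COc1c(cc(NC(=O)C2(CC2)C)c[c:1]1)C(F)(F)F`

How close do C5 and C1 get at the transition state of this step, and how high is the barrier there?

The step as drawn: `[CH2:5]=[CH:7]COc1c(cc(NC(=O)C2(CC2)C)c[c:1]1)C(F)(F)F>>c1(cc(NC(=O)C2(CC2)C)c[c:1]2[CH2:5][CH:7]COc12)C(F)(F)F`

The drawing shows a closure of a six-membered ring by an aryl radical at an allyl group.

Left side first. C1 is the ring carbon with the open valence, and it carries no hydrogen. One of its ring neighbours bears the oxygen. From that oxygen runs a methylene, then C7, then C5, the terminal carbon of the double bond. The trifluoromethyl group stands on the other ring neighbour of the oxygen-bearing carbon, and the amide nitrogen sits para to that same carbon.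

Right side. One new bond, C5-C1, closes a ring that contains the oxygen. C5-C7 drops to a single bond, and the open valence sits on C7. Nothing breaks.

Open points: how long is the forming bond at the transition state, and has the double bond stretched there? How high does the barrier lie, and where does the step finish?

Geometry comes first. The drawn double bond has a C5-C7 separation of 1.32 Å at the start of the path. The transition state has C5-C1 at 2.33 Å in the transition state, alongside a C5-C7 distance of 1.34 Å in the transition structure. Set beside those are a C5-C1 distance of 1.51 Å at the path's end and a C5-C7 distance of 1.48 Å at the product end of the path.

Energies next: values are gas-phase free energy (Grimme's treatment of low modes, at 298 K and 1 atm), counted from the path's first minimum. Structures and energies stem from OrbMol v2, a neural network potential. For this step the computation gives a barrier of 7.6 kcal/mol. The last number to note is a reaction energy that comes to -37.2 kcal/mol between the minima at either end. One initial conformer underlies the barrier. The potential stands in for ωB97M-V in def2-TZVPD.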